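`C[S-:9].CO[CH2:2][Br:7]`

On seeing the structures, the forecaster thought of a substitution at the saturated carbon C2, in which sulfur would approach from the side opposite the bromine. As drawn, `C[S-:9].CO[CH2:2][Br:7]>>CO[CH2:2][S:9]C.[Br-:7]` requires that S9-C2 forms and that C2-Br7 breaks. C2 is a methylene carbon bonded to a methoxy oxygen and to Br7, and S9 bears the formal negative charge of a methanethiolate.

The forecaster reasoned that the oxygen lone pair could donate toward C2 as the bromide leaves, so that positive charge at carbon would be tolerated. It reasoned that bromide should be a good leaving group and that the soft sulfur nucleophile should suit a carbon centre. The forecaster concluded that the climb from the complex should be small in absolute terms. For the geometry, the forecaster pictured C2-Br7 stretched beyond its usual length, and it expected S9-C2 to be still longer than in the product. The forecaster judged that both bonds would be perturbed to a like degree, and it therefore expected a central transition state.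

The names used in what follows need fixing at the outset: partner A is `C[S-:9]`, which bears S9, and partner B is `CO[CH2:2][Br:7]`, which bears C2 and Br7.

Geometry comes before energy. The optimised saddle point is characterised by a single imaginary frequency of 196i cm-1, and in that mode S9-C2 makes up 51% of the stretching of the two forming and breaking bonds in the imaginary mode. The sulfur-carbon contact is the natural place to begin, and the located structure has S9-C2 measuring 3.08 Å at the transition state, against S9-C2 measuring 1.84 Å at the product end of the path. The blind forecast of 2.55 Å for S9-C2 at the transition state was 0.53 Å too short. Turning to the leaving group, the calculation finds C2-Br7 measuring 2.38 Å, set against C2-Br7 measuring 2.09 Å at the reactant end of the path. On this bond, the blind forecast of 2.45 Å for C2-Br7 at the transition state was 0.07 Å too long, which counts as a hit. The three reacting atoms define an angle S9-C2-Br7 of 156° at the transition state.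

Lengths alone leave open how far the bonding has changed, and for that a convention is required: bond orders are Wiberg bond orders in the IAO basis and charges are IAO charges, at B3LYP-D3(BJ)/ma-def2-SVP (with p functions on hydrogen). In these terms the saddle point carries an S9-C2 bond order of 0.14 at the transition state and a C2-Br7 bond order of 0.52. Expressed as progress, S9-C2 stands at 12% of its change in bond order, while C2-Br7 stands at 37% of its change in bond order. The two bonds have thus changed less evenly than the forecaster expected, with C2-Br7 further along. Across both bonds, the two forming and breaking bonds have made 24% of their change in bond order on average. As to where this places the saddle point along the path, the blind forecast that the transition state would be central does not hold: this is an early transition state.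

The charges can be followed atom by atom. The nucleophilic atom appears as S9 with a charge of -0.87 e at the reactant end of the path and as S9 with a charge of -0.79 e at the transition state. The leaving atom appears as Br7 with a charge of -0.27 e at the reactant end of the path and as Br7 with a charge of -0.56 e at the transition state.

What remains is the energy, and its convention has to be stated once: barriers are counted from the complex of the two partners; the geometries were optimised in that medium too; unless something else is named they are given in electronic energy, in a conductor-like polarizable continuum model of acetonitrile, at ωB97M-V/def2-TZVP//B3LYP-D3(BJ)/ma-def2-SVP (with p functions on hydrogen). The step as a whole has a reaction energy of -37.8 kcal/mol in electronic energy between the minima at the two ends of the path at ωB97M-V/def2-TZVP//B3LYP-D3(BJ)/ma-def2-SVP (with p functions on hydrogen) in a conductor-like polarizable continuum model of acetonitrile. A decomposition of the saddle point into its two fragments is available from the separated molecules: the 0.0 kcal/mol of electronic energy to distort partner A, the 4.0 kcal/mol of electronic energy to distort partner B and the electronic interaction energy of -4.8 kcal/mol between them add up to the barrier of -0.8 kcal/mol in electronic energy above the separated molecules at B3LYP-D3(BJ)/ma-def2-SVP (with p functions on hydrogen) in a conductor-like polarizable continuum model of acetonitrile. From the complex, the computed profile shows a barrier in electronic energy above the complex of the two partners at ωB97M-V/def2-TZVP//B3LYP-D3(BJ)/ma-def2-SVP (with p functions on hydrogen) in a conductor-like polarizable continuum model of acetonitrile that comes to 4.7 kcal/mol. For this quantity, the blind forecast of 8.0 kcal/mol for the barrier in electronic energy above the complex of the two partners at ωB97M-V/def2-TZVP//B3LYP-D3(BJ)/ma-def2-SVP (with p functions on hydrogen) in a conductor-like polarizable continuum model of acetonitrile was 3.3 kcal/mol too high.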